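`N#C[C:8]#[N+:4][O-:2].CC(=O)/[CH:3]=[CH:9]/Cl>>CC(=O)[C@H:3]1[O:2][N:4]=[C:8](C#N)[C@@H:9]1Cl`

`Br[C:8]#[N+:4][O-:2].CC(=O)/[CH:3]=[CH:9]/Cl>>CC(=O)[C@H:3]1[O:2][N:4]=[C:8](Br)[C@@H:9]1Cl`

One class holds both reactions shown: taken from left to right as drawn, either one is a 1,3-dipolar cycloaddition of a nitrile oxide to an alkene.

The cyano member and the bromo member have the same alkene on the left-hand side: a carbon chain with an acetyl group on C3 and a chlorine atom on C9, and a double bond joining C3 and C9. Beside it stands the nitrile oxide, a chain of C8, N4 and O2, with a triple bond C8-N4, a formal plus charge on N4 and a formal minus charge on O2. On the right-hand side each member has one molecule, built on a ring of five atoms: C3, O2, N4, C8 and C9 in that order. Two bonds are new there, C8-C9 and O2-C3. No bond is gone outright. C9-C3 drops to a single bond, C8-N4 is a double bond on the right, and the formal charges are gone. The one group that differs is the group on C8: a cyano group in the cyano member, a bromine atom in the bromo member. On the left-hand side it sits on C8, the nitrile oxide carbon, an atom whose bonds change. On the right-hand side it sits on that same atom, now a ring carbon bonded to C9 and doubly bonded to N4.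

The four numbers rest on the structures optimised at B3LYP-D3(BJ)/def2-SVP; reaction energies are ranked with their signs, the more negative being the lower, and not ranked at 1.0 kcal/mol or less apart; one definition serves both members: right-hand side less left-hand side, taken between the separate, relaxed molecules of the two sides; gas phase and electronic energy are common to the four reaction energies.

For the reaction energy at M06-2X/def2-TZVP the calculation returns -43.3 kcal/mol for the cyano member and -49.7 kcal/mol for the bromo member: a difference of 6.4 kcal/mol, and the bromo member lies lower.

Taken at ωB97M-V/def2-TZVP, the reaction energy is -48.0 kcal/mol in the cyano member's case and -54.2 kcal/mol in the bromo member's; the difference comes to 6.2 kcal/mol, and the lower value belongs to the bromo member.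

Run the bromo member's reaction forwards and the cyano member's backwards, on paper: the energy of that exchange is the bromo member's reaction energy less the cyano member's.

Between M06-2X/def2-TZVP and ωB97M-V/def2-TZVP the shifts in reaction energy are -4.7 kcal/mol for the cyano member, -4.5 kcal/mol for the bromo member; the difference between the two changes by 0.2 kcal/mol, from -6.4 kcal/mol to -6.2 kcal/mol.

For 865 pairs from 961 reactions of the class, signs aside, the median is 4.3 kcal/mol for a reaction energy's shift and 0.3 kcal/mol for a difference's change, and 0.7 kcal/mol bounds the change in eight pairs out of ten; ranking is possible at M06-2X/def2-TZVP for 595 pairs: at ωB97M-V/def2-TZVP the ranking comes out the same in 561, opposite in none, too close to call in 34; this pair is part of that count.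

For a pair of the class that was not counted, no correction is applied: the difference at M06-2X/def2-TZVP is taken over at ωB97M-V/def2-TZVP, and eight times out of ten that misses by 0.7 kcal/mol or less; in 561 of the 595 ranked pairs the lower member stays the same; the 0.3 kcal/mol of a difference compares with 4.3 kcal/mol for a reaction energy on its own: at least double; the counts compare one setting with the other and give no verdict on either level.

In this pair the difference changes by 0.2 kcal/mol, within the rule's 0.7 kcal/mol; the bromo member stays the lower member, at M06-2X/def2-TZVP and at ωB97M-V/def2-TZVP.

How often such an estimate holds was counted on some computed cases of the class; for further cases it may hold less often.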